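Notes on this one, groups at the reacting atoms to begin with. The diazo compound `CC[CH:2]=[N+:5]=[N-:3]` carries an ethyl group and a hydrogen on C2; N5 is its central nitrogen, with a formal plus charge, and N3 its terminal nitrogen, with a formal minus charge. The thiocarbonyl partner `C[CH:7]=[S:6]` carries a methyl group and a hydrogen on C7, and S6 is bonded to C7 alone. The right-hand side is one molecule, `CC[C@H:2]1[N:5]=[N:3][C@@H:7](C)[S:6]1`. As drawn, from left to right, this step is a 1,3-dipolar cycloaddition of a diazo compound to a thiocarbonyl group. C2, N5, N3, C7 and S6, in this order, make up a ring of five atoms, with a double bond drawn between the two nitrogens. New on the product side are C2-S6 and N3-C7. C2-N5 drops to a single bond. S6-C7 drops to a single bond as well. The formal charges on N5 and N3 are gone, and C2 and C7 are each drawn with a defined configuration.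
Only the level of the energy changes: the geometries are those of B3LYP-D3(BJ)/def2-SVP; the comparison is of electronic energies in the gas phase; reaction energies are differences between the separate, relaxed molecules of the two sides. For this step the calculation gives a reaction energy of -36.4 kcal/mol at B3LYP-D3(BJ)/def2-SVP and of -33.4 kcal/mol at B3LYP-D3(BJ)/def2-TZVP, a shift of +3.0 kcal/mol. Among the 71 steps counted for this class, the median shift is +3.5 kcal/mol, with eight of ten between +2.7 kcal/mol and +4.6 kcal/mol; among those counted, this step lies inside that span. On a further step of the class, add 3.5 kcal/mol to the value at B3LYP-D3(BJ)/def2-SVP, and the result estimates its reaction energy at B3LYP-D3(BJ)/def2-TZVP, with a margin of 1.1 kcal/mol, as far as that span reaches from the median; the margin is on the shift between the two levels alone, not on how accurate either level is. Worked on this step, -36.4 kcal/mol plus 3.5 kcal/mol makes -32.9 kcal/mol; at B3LYP-D3(BJ)/def2-TZVP the calculation gives -33.4 kcal/mol, 0.5 kcal/mol away, inside the margin. On the same geometries the more reliable ωB97M-V/def2-TZVP gives this step a reaction energy of -41.6 kcal/mol.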